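`[CuH:1]<-1(<-[P:3](C)(C)C)(<-[CH2:4]=[CH:5]1CSc1n2c(cnc2-c2ccccc2)cnn1)<-[P](C)(C)C`

Start with what touches the metal: on Cu1 sit the hydrogen H1, the alkene C4-C5 held side-on, and phosphorus donors, P3 among them. Here is the whole step, start and end on one line: `[CuH:1]<-1(<-[P:3](C)(C)C)(<-[CH2:4]=[CH:5]1CSc1n2c(cnc2-c2ccccc2)cnn1)<-[P](C)(C)C>>[Cu:1]([C@@H:5](CSc1nncc2cnc(-c3ccccc3)n21)[CH3:4])(<-[P](C)(C)C)<-[P:3](C)(C)C`. In the starting complex Cu1 holds two trimethylphosphine ligands. The step is the shift of a hydride from copper to the end carbon of a bound alkene.

Now the rest of the substrate. C4 is the bare methylene end of the alkene, carrying only its own hydrogens. C5 carries one hydrogen and a thioether arm, and that arm ends in a fused aromatic ring system with several ring nitrogens and a phenyl group on it. That ring system touches Cu1 in neither drawing. In the end drawing Cu1 holds C5 as an alkyl group, C4 has become a methyl group, C5 is a stereocentre, and the phosphine ligands are still on the metal. In the drawing C4-H1 forms while Cu1-H1 and Cu1-C4 break.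

Housekeeping next. Behind both energies and geometries stands OrbMol v2, which is a neural network potential; OrbMol v2 approximates ωB97M-V/def2-TZVPD, and a small network taught at that level on like steps corrected energies and geometries alike. All three points were treated with paired spins, as a singlet.

The drawing leaves some questions open. Which end of the alkene ends up with H1, and who picked that? The direction of addition was set by the drawing and not chosen by the calculation, and the direction that puts Cu1 on C4 is not part of this account. Does the hydride go after some other group of the molecule first? Whether the hydride would take another group of the molecule first was not examined.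

Now the shape, following H1 from the metal to the carbon. Cu1-H1 is 1.59 Å in the starting form and 1.61 Å at the top of the barrier. On the receiving side, C4-H1 is 1.71 Å at the top of the barrier and 1.10 Å in the final form. Cu1-C4 passes from 2.17 Å through 2.12 Å at the top of the barrier to 2.95 Å. At the top of the barrier C5-C4 reads 1.41 Å; it is 1.36 Å in the starting form and 1.53 Å in the final form. In the final form Cu1-C5 is 2.03 Å. At the top of the barrier Cu1-P3 is 2.26 Å, in the final form 2.28 Å.

Last, the energies. Values are gas-phase electronic energy, counted from the starting minimum. Getting over takes a climb of 7.7 kcal/mol to the saddle point. One starting conformer underlies the barrier. The step ends 17.8 kcal/mol below its start, leaving 25.5 kcal/mol for the reverse step. One caution to carry along: the electronic energies hold no zero-point energy, and a hydrogen moves in this step.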